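`N#C[C:6]#[N+:2][O-:5].C/[CH:7]=[CH:3]\C#N>>C[C@@H:7]1[C:6](C#N)=[N:2][O:5][C@@H:3]1C#N`

`N#C[C:6]#[N+:2][O-:5].C/[CH:7]=[CH:3]\Cl>>C[C@@H:7]1[C:6](C#N)=[N:2][O:5][C@@H:3]1Cl`

The pair shown is made of two reactions of a single class: from left to right as drawn, a 1,3-dipolar cycloaddition of a nitrile oxide to an alkene each time.

Both reactions start from the same nitrile oxide, `N#C[C:6]#[N+:2][O-:5]`, with the chain C6-N2-O5 and a cyano group on C6. Its partner on the left-hand side is an alkene with a methyl group on C7 and the varied group on C3: `C/[CH:7]=[CH:3]\C#N` in the cyano member and `C/[CH:7]=[CH:3]\Cl` in the chloro member. On the right-hand side of each reaction stands one molecule, a five-membered ring of C6, N2, O5, C3 and C7: `C[C@@H:7]1[C:6](C#N)=[N:2][O:5][C@@H:3]1C#N` in the cyano member and `C[C@@H:7]1[C:6](C#N)=[N:2][O:5][C@@H:3]1Cl` in the chloro member. The right-hand side has two bonds that the left-hand side lacks, C6-C7 and O5-C3, and these close the ring. C6-N2 is a triple bond on the left and a double bond on the right; C7-C3 is a double bond on the left and a single bond on the right. No pair of atoms loses its bond altogether, and the formal charges on N2 and O5 are gone from the right-hand side. The one group changed stands on C3: a cyano group in the cyano member, a chlorine atom in the chloro member. On both sides it sits directly on an atom whose bonds change: on the left on a carbon of the double bond, on the right on the ring carbon bonded to O5 and C7.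

The four numbers rest on the structures optimised at B3LYP-D3(BJ)/def2-SVP; two reaction energies within 1.0 kcal/mol of each other are too close to call; otherwise the more negative one is named as the lower; the four reaction energies are electronic energies, computed for the gas phase; either member's reaction energy is a difference between the separate, relaxed molecules of the two sides: right-hand side less left-hand side.

The reaction energies at M06-2X/def2-TZVP are -39.0 kcal/mol (the cyano member) and -48.0 kcal/mol (the chloro member); the two differ by 9.0 kcal/mol, with the chloro member the lower.

For the reaction energy at ωB97M-V/def2-TZVP the calculation returns -43.4 kcal/mol for the cyano member and -52.4 kcal/mol for the chloro member, so that the chloro member lies 9.0 kcal/mol lower.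

Subtracting the cyano member's reaction energy from the chloro member's gives the energy of a formal exchange: the chloro member's reaction forwards, the cyano member's backwards.

The shifts from M06-2X/def2-TZVP to ωB97M-V/def2-TZVP are -4.4 kcal/mol (the cyano member) and -4.4 kcal/mol (the chloro member); the difference is -9.0 kcal/mol both times: unchanged to the tenth.

From 961 reactions of this class 865 pairs were formed and counted: the median sizes are 4.3 kcal/mol for the shift of a reaction energy and 0.3 kcal/mol for the change of a difference; in eight pairs out of ten the change stays at 0.7 kcal/mol or less; ranking is possible at M06-2X/def2-TZVP for 595 pairs: at ωB97M-V/def2-TZVP the ranking comes out the same in 561, opposite in none, too close to call in 34; this pair was itself counted.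

On a further pair from this class, estimate the difference at ωB97M-V/def2-TZVP by the one at M06-2X/def2-TZVP; eight times out of ten the two lie within 0.7 kcal/mol; the lower member stays the lower in 561 of 595 pairs that can be ranked; one reaction energy alone shifts by 4.3 kcal/mol in the median, at least double the 0.3 kcal/mol of a difference; what is measured is the change of level, not the error of either level.

The rule holds exactly here: the difference is the same to the tenth at both settings; the chloro member stays the lower member, at M06-2X/def2-TZVP and at ωB97M-V/def2-TZVP.

How often such an estimate holds was counted on some computed cases of the class; for further cases it may hold less often.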